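Student: What happens, bond by bond, when this nitrile oxide meets this thiocarbonyl compound, and how high is the barrier?

Tutor: Let's take it slowly and start from the drawing. Here is the reaction, with the reacting atoms labelled: `C[C:3]#[N+:7][O-:8].Fc1ccc([C:4](c2ccccc2)=[S:1])cc1>>C[C:3]1=[N:7][O:8][C@@:4](c2ccccc2)(c2ccc(F)cc2)[S:1]1`. In the first partner, `C[C:3]#[N+:7][O-:8]`, a methyl group sits on C3. C3 is joined to N7 by a triple bond, N7 carries the formal positive charge, and O8, bonded to N7, carries the formal negative charge. So C3 and O8 are the two ends of a chain of three atoms. In the second partner, `Fc1ccc([C:4](=[S:1])c2ccccc2)cc1`, C4 bears two rings: a plain phenyl ring and a phenyl ring with a fluorine atom opposite the point of attachment. C4 is also doubly bonded to S1.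

As drawn, from left to right, this step is a 1,3-dipolar cycloaddition of a nitrile oxide to a thiocarbonyl group.

Now compare the two sides of the arrow. C3 is bonded to S1 on the right, and O8 is bonded to C4, so two bonds form: C3-S1 and O8-C4. The product, `C[C:3]1=[N:7][O:8][C@@:4](c2ccccc2)(c2ccc(F)cc2)[S:1]1`, holds a ring of five atoms. S1-C4 drops to a single bond. C3-N7, a triple bond on the left, stands as a double bond on the right, and the formal charges on N7 and O8 are gone. The methyl group stays on C3, and both rings stay on C4.

The drawing names the bonds; their timing and their cost come from the calculation. For the numbers that come now, energies are given in electronic energy at B3LYP-D3(BJ)/def2-SVP in the gas phase, unless something else is named, and a barrier is counted from the complex of the two partners. Also, the bond orders are of Wiberg's kind, in the IAO basis.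

We follow the path from the reactant end. Look at the atom pairs C3 and S1, and O8 and C4: at 24% of the stretch of the path in which the bonds change the electronic energy at B3LYP-D3(BJ)/def2-SVP in the gas phase is 10.6 kcal/mol above the complex of the two partners, with C3-S1 at 2.41 Å (bond order 0.26), O8-C4 at 2.53 Å (0.14).

Where does the transition state lie? The transition state lies at 29% of the stretch of the path in which the bonds change.

How high is it? The calculation arrives at a barrier in electronic energy above the complex of the two partners at B3LYP-D3(BJ)/def2-SVP in the gas phase that comes to 10.8 kcal/mol. Beside it stands a barrier in electronic energy above the complex of the two partners at ωB97M-V/def2-TZVP//B3LYP-D3(BJ)/def2-SVP in the gas phase that comes to 12.9 kcal/mol.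

How far have the two forming bonds come at that point? The two forming bonds have made 25% of their change in bond order at the transition state, on average: by that measure (under 40% early, over 60% late) it is early; where it lies on the way, in per cent of the stretch, is another measure.

Along the path the bonds change in one stage.

Do C3-S1 and O8-C4 change together, or one after the other? Along the path O8-C4 lags behind C3-S1. C3-S1 is half changed at 39% of the stretch of the path in which the bonds change, and O8-C4 is half changed at 66% of that stretch.

Now look again at the atom pairs C3 and S1, and O8 and C4: at 97% of the stretch of the path in which the bonds change the electronic energy at B3LYP-D3(BJ)/def2-SVP in the gas phase is 17.4 kcal/mol below the complex of the two partners, with C3-S1 at 1.79 Å (bond order 1.01), O8-C4 at 1.52 Å (0.85).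

The point at 97% of that stretch is not the path's end: its energy stands 5.7 kcal/mol above the minimum at the product end of the path. The calculation finds a reaction energy in electronic energy between the minima at the two ends of the path at B3LYP-D3(BJ)/def2-SVP in the gas phase that comes to -23.1 kcal/mol. For steps of this kind the more reliable ωB97M-V/def2-TZVP puts the reaction energy about 10 kcal/mol lower than B3LYP-D3(BJ)/def2-SVP does, which would make it about -33 kcal/mol for this step.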